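Student: What happens in `COC(=O)[C:2]#[N+:3][S-:9].FC(F)(F)[C:7]#[N:5]>>COC(=O)[c:2]1[n:3][s:9][c:7](C(F)(F)F)[n:5]1`, and how hard is it?

Tutor: Two bonds have to form, C2-N5 and S9-C7. On the left, C2 and N3 share a triple bond, and so do N5 and C7; both pairs stay joined in the product, so no bond has to break outright. The step drawn here, read from left to right, is a 1,3-dipolar cycloaddition of a nitrile sulfide to a cyano group. Partner A is `COC(=O)[C:2]#[N+:3][S-:9]`, which bears C2, N3 and S9, and partner B is `[N:5]#[C:7]C(F)(F)F`, which bears N5 and C7.

Now look at what sits around those atoms. C2 carries the ester group and C7 carries the trifluoromethyl group. N3 bears a formal positive charge and S9 a formal negative one. C2 and S9 are the two ends of the chain C2, N3, S9, and each end must take on one atom of the cyano group: C2 reaches N5 and S9 reaches C7. The product is a five-membered ring.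

That leaves some open questions. How far apart are the reacting atoms at the saddle point? Do the two new bonds come along evenly? What does the step cost?

Start with the geometry. The optimised transition state has 2.18 Å for C2-N5 and 2.59 Å for S9-C7 at the transition state. The path ends with C2-N5 measuring 1.37 Å at the product end of the path and S9-C7 measuring 1.74 Å.

How far has each bond come? Here, by bond order is meant the Wiberg bond order in the IAO basis, at B3LYP-D3(BJ)/def2-SVP. In the calculation, C2-N5 has made 19% of its change in bond order at the transition state, and S9-C7 has made 20% of its change in bond order. At the transition state, S9-C7 and C2-N5 are about equally far along. The transition state is early, and the path runs in one stage.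

Which pairing of frontier orbitals lies closer across the two partners? The gap from the HOMO of partner A to the LUMO of partner B at B3LYP-D3(BJ)/def2-SVP, 5.6 eV, is smaller than the gap from the HOMO of partner B to the LUMO of partner A at B3LYP-D3(BJ)/def2-SVP, 8.3 eV.

Now for the energies. Note that unless something else is named, an energy here is an electronic energy at ωB97M-V/def2-TZVP on geometries from B3LYP-D3(BJ)/def2-SVP in the gas phase and a barrier is counted from the separated molecules. What does it cost to bend each partner into shape? The electronic distortion energy of partner B at B3LYP-D3(BJ)/def2-SVP in the gas phase, 5.6 kcal/mol, is smaller than that of partner A, 11.7 kcal/mol. Once they are bent, the calculation finds an electronic interaction energy of -15.6 kcal/mol between the two distorted partners at the transition state at B3LYP-D3(BJ)/def2-SVP in the gas phase.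

How high is the climb from the start? The computed answer is a barrier of 4.2 kcal/mol at ωB97M-V/def2-TZVP//B3LYP-D3(BJ)/def2-SVP in the gas phase, in electronic energy, above the separated molecules. And where does the step end? The path finishes with a -67.2 kcal/mol reaction energy at ωB97M-V/def2-TZVP//B3LYP-D3(BJ)/def2-SVP in the gas phase, in electronic energy, between the separate, relaxed molecules of the two sides.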